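A chlorine atom and an isobutyl group sit on the two carbons of the ring double bond in `CC(C)C[C:2]1=[C:8](Cl)[CH2:6][N:1]=[N:5][CH2:3]1>>CC(C)C[C:2]([C:8](Cl)=[CH2:6])=[CH2:3].[N:1]#[N:5]`. The step drawn here, read from left to right, is a retro-Diels-Alder loss of dinitrogen from a 3,6-dihydropyridazine to a diene.

Which atom carries which group? In the reactant, `CC(C)C[C:2]1=[C:8](Cl)[CH2:6][N:1]=[N:5][CH2:3]1`, C8 bears the chlorine and C2 bears the isobutyl group, attached through its methylene end. Neither C8 nor C2 carries a hydrogen. The two remaining ring carbons, C6 and C3, are methylene groups.

How is the ring put together? It has six members. N1 and N5 are joined by a double bond, N1 is bonded to C6, and N5 is bonded to C3. C6 is bonded to C8, C3 is bonded to C2, and C2 and C8 share the other double bond. The chlorine therefore stands on the carbon next to C6, and the isobutyl group on the carbon next to C3. The branch of that group bears two methyl groups, and none of its bonds changes.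

Which bonds change? Two bonds break, C6-N1 and C3-N5, both of them carbon-nitrogen bonds of the ring. C6-C8 rises to a double bond, and C2-C3 rises to a double bond. C8-C2 drops to a single bond. N5-N1 rises to a triple bond.

What comes out? The products are the open-chain diene `[CH2:6]=[C:8](Cl)[C:2](=[CH2:3])CC(C)C`, in which C6 and C3 are now terminal methylene groups, and dinitrogen, `N#N`, as a separate molecule.

Gas phase, electronic energies, barriers from the reactant at its lowest located minimum; the geometries come from B3LYP-D3(BJ)/def2-SVP.

From B3LYP-D3(BJ)/def2-SVP to B3LYP-D3(BJ)/def2-TZVP this step's barrier goes from 11.6 kcal/mol to 9.6 kcal/mol: by -2.0 kcal/mol. Of its class 326 steps are computed alike: for them that move has a median of -1.7 kcal/mol, and eight of ten lie between -2.0 kcal/mol and -1.2 kcal/mol: this step lies at the lower edge of that span. In eight of ten or more of these steps the class's median, added to the barrier at B3LYP-D3(BJ)/def2-SVP, gave the barrier at B3LYP-D3(BJ)/def2-TZVP to within 0.5 kcal/mol: on a next step of the class computed alike allow for that much. For this step too the sum came within the allowance: 9.9 kcal/mol, 0.3 kcal/mol from its barrier at B3LYP-D3(BJ)/def2-TZVP.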